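`FC(F)(F)[C@H:5]([CH:7]=[CH2:4])[C@@H:8](C(F)(F)F)[CH:9]=[CH2:3]`

The bonds at issue are C4-C3, which has to be made, and C5-C8, which has to be broken, in the reaction `FC(F)(F)[C@H:5]([CH:7]=[CH2:4])[C@@H:8](C(F)(F)F)[CH:9]=[CH2:3]>>FC(F)(F)/[CH:5]=[CH:7]/[CH2:4][CH2:3]/[CH:9]=[CH:8]\C(F)(F)F`. The step drawn here, read from left to right, is a Cope rearrangement.

In the reactant, C5 and C8 are joined to each other, and each carries a trifluoromethyl group. C5 also carries the vinyl group made of C7 and C4, and C8 carries the vinyl group made of C9 and C3. C4 and C3 are the methylene ends of those two vinyl groups, and they are the atoms that join. The drawn double bonds shift along the chain of C4, C7, C5, C8, C9 and C3: C4-C7 drops to a single bond, C9-C3 drops to a single bond, C7-C5 rises to a double bond, and C8-C9 rises to a double bond. Each trifluoromethyl group stays on its carbon. Reactant and product are open-chain isomers, so nothing enters or leaves. At the saddle point the reacting atoms form a ring of six atoms, and the shape of that ring is a chair.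

What remains open is a matter of height and of definition. How high does this saddle point lie above the reactant? The same saddle point can be quoted in several kinds of energy, so what does each quoted height stand for? How far does the number move as each term enters? And where does the step end, relative to its start?

An energy needs its terms stated first. Unless the sentence names something else, read every energy as electronic energy at ωB97M-V/def2-TZVP on geometries from B3LYP-D3(BJ)/def2-SVP in the gas phase and every barrier as measured from the reactant at its lowest located minimum.

The bare electronic energy provides the starting value: the step has a barrier of 38.6 kcal/mol above the reactant at its lowest located minimum, in electronic energy at ωB97M-V/def2-TZVP//B3LYP-D3(BJ)/def2-SVP in the gas phase. Zero-point energy is the next term to enter, and with it the saddle point stands at a barrier of 38.3 kcal/mol above the reactant at its lowest located minimum, in electronic energy with zero-point energy at ωB97M-V/def2-TZVP//B3LYP-D3(BJ)/def2-SVP in the gas phase.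

The enthalpy of activation is the enthalpy of the saddle point minus that of the reactant: the electronic energy difference with the zero-point energy, the thermal energy and the pressure-volume term added in. In those terms the step carries a barrier of 37.5 kcal/mol above the reactant at its lowest located minimum, in enthalpy at ωB97M-V/def2-TZVP//B3LYP-D3(BJ)/def2-SVP in the gas phase.

Free energy comes next, and the harmonic treatment gives a barrier of 40.2 kcal/mol above the reactant at its lowest located minimum, in free energy (harmonic, 1 atm) at ωB97M-V/def2-TZVP//B3LYP-D3(BJ)/def2-SVP in the gas phase. With the low modes treated after Grimme, the calculation arrives at a barrier of 39.4 kcal/mol above the reactant at its lowest located minimum, in free energy (low modes after Grimme, 1 atm) at ωB97M-V/def2-TZVP//B3LYP-D3(BJ)/def2-SVP in the gas phase.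

The standard state is the remaining setting to change. The harmonic treatment then gives a barrier of 40.2 kcal/mol above the reactant at its lowest located minimum, in free energy (harmonic, 1 M) at ωB97M-V/def2-TZVP//B3LYP-D3(BJ)/def2-SVP in the gas phase. The treatment of the low modes after Grimme then gives a barrier of 39.4 kcal/mol above the reactant at its lowest located minimum, in free energy (low modes after Grimme, 1 M) at ωB97M-V/def2-TZVP//B3LYP-D3(BJ)/def2-SVP in the gas phase.

That leaves the place where the step leads. The path ends with a reaction energy of -3.7 kcal/mol between the minima at the two ends of the path, in electronic energy at ωB97M-V/def2-TZVP//B3LYP-D3(BJ)/def2-SVP in the gas phase. The path also has a reaction energy of -3.7 kcal/mol between the minima at the two ends of the path, in electronic energy at B3LYP-D3(BJ)/def2-SVP in the gas phase.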